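Let us start from the bonds that change, as we have them drawn: `C[N:4]=[C:3]=O.C/[CH:2]=[CH:6]\N>>C[N:4]1[C:3](=O)[C@H:6](N)[C@@H:2]1C`. Methyl isocyanate meets an alkene that carries a methyl group on one carbon and an amino group on the other, and a four-membered lactam ring closes. Two bonds form, C3-C6 and N4-C2. For the starting point of the path, at the reactant end of the path the two partners lie side by side in one complex.

In e, and in the order reactant end of the path, transition state, product end, the labelled atoms bear these IAO charges, at B3LYP-D3(BJ)/def2-SVP: C6 -0.03, -0.05, -0.05; C2 -0.25, 0.06, 0.00; N4 -0.28, -0.39, -0.19; C3 0.49, 0.39, 0.39.

N4 is the isocyanate nitrogen, with its methyl group on one side and the carbonyl carbon C3 on the other, and N4 is more negative at the transition state than at either end of the path: by 0.11 e than at the reactant end, by 0.20 e than at the product end. C2 is the alkene carbon that holds the methyl group, the partner N4 has to reach, and on the way to the transition state C2 has become more positive by 0.31 e: the largest such shift among the labelled atoms.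

Again reactant end, transition state, product end of the path: the Wiberg orders (IAO basis, at B3LYP-D3(BJ)/def2-SVP) of the bonds that change: C3-C6 0.00, 0.67, 0.89; N4-C2 0.00, 0.26, 0.96; C6-C2 1.77, 1.15, 0.94; N4-C3 2.05, 1.42, 1.19.

C3-C6 joins the carbonyl carbon to the alkene carbon that bears the amino group, while N4-C2 is the ring's other new side, and at the transition state C3-C6, which forms, has gone through 75% of its change in bond order, the most among the bonds that form or break, and N4-C2, which forms, through 27%, the least. A synchronicity of 1 would mean that the bonds that form or break (C3-C6 and N4-C2) have all gone through the same share of their change in bond order at the transition state; it is 0.53, and the bonds that only change their order are not counted in it.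

The Wiberg orders of an atom's own changing bonds, summed at the reactant end of the path, then at the transition state, then at the product end: N4 (N4-C2 and N4-C3): 2.05, 1.68, 2.15, with its lowest value at the transition state; C2 (N4-C2 and C6-C2): 1.77, 1.41, 1.90, with its lowest value at the transition state. Of every 100 labelled atoms, in the steps computed for this set as this one was, that have two or more changing bonds and are more negative at the transition state than at either end of the path, the sum of these bonds' orders is lowest at the transition state, by 0.10 or more against both ends, in 95, neither lowest nor highest by that much in 5, and highest in 0; N4 is one of the 95 with the lowest sum at the transition state.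

For the four-atom ring of C3, C6, C2 and N4 at the transition state, the calculation gives us a 36.8 kcal/mol barrier in electronic energy above the separated molecules at ωB97M-V/def2-TZVP//B3LYP-D3(BJ)/def2-SVP in the gas phase.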